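The question is which bonds change in the step `O=C[C:7]1=[C:4](Cl)[CH2:2][S:8](=O)(=O)[CH2:6]1>>O=C[C:7]([C:4](Cl)=[CH2:2])=[CH2:6].O=[S:8]=O` and what barrier the calculation finds for it.

C2-S8 and C6-S8 have to break. C2-C4 rises to a double bond, C7-C6 rises to a double bond, and C4-C7 drops to a single bond. No bond forms between atoms that are unconnected in the reactant.

The reactant `O=C[C:7]1=[C:4](Cl)[CH2:2][S:8](=O)(=O)[CH2:6]1` is a five-membered ring of C2, C4, C7, C6 and S8. S8 is the sulfur of a sulfonyl group: it carries two oxygens and is bonded to the two methylene carbons C2 and C6. C4 bears the chlorine, C7 bears the formyl group, and C4-C7 is the one double bond in the ring.

Now take the four ring carbons as a chain: C2, C4, C7, C6. In the reactant the links along this chain run single, double, single. Take S8 away from both ends and each end carbon is left one bond short. C2 makes this up with a second bond to C4, and C6 with a second bond to C7, while C4 and C7 give up their second bond to each other. Each of the four carbons still has four bonds. The links now run double, single, double, and the chain is the open diene `[CH2:2]=[C:4](Cl)[C:7](=[CH2:6])C=O`, with the chlorine still on C4 and the formyl group still on C7. S8 leaves with both its oxygens as sulfur dioxide, `O=S=O`. The ring is gone, and no structure as drawn carries a formal charge. All of this is one step, with one saddle point between the ring and the two products. What remains is the barrier to that saddle point.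

Energies are electronic, at B3LYP-D3(BJ)/def2-SVP; the barrier is counted from the minimum at the reactant end of the path; each number in a solvent rests on single points at the gas-phase geometries and is set against the gas phase; 0.5 kcal/mol or less counts as about the same. For the loss of S8 from the ring, the calculation gives a barrier of 21.5 kcal/mol in the gas phase. For acetonitrile, the conductor-like model raises the barrier by 1.7 kcal/mol; SMD raises it by 1.9 kcal/mol. For toluene, the conductor-like model raises the barrier by 1.0 kcal/mol; SMD raises it by 1.1 kcal/mol. Of the two solvents in the conductor-like model, acetonitrile gives the higher barrier, by 0.7 kcal/mol. The charges are IAO charges. The labelled atoms are C2, C4, C6, C7 and S8, the ring atoms as drawn: C2-S8 and C6-S8 break, C2-C4 rises to a double bond, C7-C6 rises to a double bond, and C4-C7 drops to a single bond. The labelled atoms bear 0.68 e less charge, whatever its sign, at the transition state than at the reactant end of the path. Of every 100 steps computed alike whose labelled atoms bear over 0.10 e less charge, signs aside, at the transition state, acetonitrile in the conductor-like model lowers the barrier in 31, leaves it about the same in 36 and raises it in 33: this step is one of the 33 with the higher barrier; in SMD acetonitrile raises this step's barrier. On the same geometries the more reliable ωB97M-V/def2-TZVP gives this step a gas-phase barrier of 35.5 kcal/mol.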